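Look first at what sits on the reacting atoms. In `CCOC(=O)[C:8]#[N+:1][O-:3]` the carbon C8 carries an ethyl ester group and is triply bonded to N1, which bears a formal positive charge, and O3 bears the negative one. In `C1[CH:9]=[CH:5]1` the atoms C9 and C5 share the double bond of a three-membered ring. What must happen? C8-C9 forms and O3-C5 forms, and the product is `CCOC(=O)[C:8]1=[N:1][O:3][C@H:5]2C[C@@H:9]12`, a five-membered ring fused to a three-membered one.

How high would you put the climb from the drawings alone? The forecaster reasoned that the ester group on C8 should make the dipole the electrophilic partner. It reasoned that the bent double bond of the small ring should make a good nucleophilic partner, so that the barrier should come out below that of a simple alkene. The forecaster expected the reaction energy to profit from two pi bonds becoming sigma bonds, and it expected the small ring to relax further once its two carbons become tetrahedral.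

Now you need a convention: unless something else is named, an energy here is an electronic energy at ωB97M-V/def2-TZVP on geometries from B3LYP-D3(BJ)/def2-SVP in the gas phase, and a barrier is counted from the separated molecules. For the saddle point, with its ring of five reacting atoms, the calculation finds an 8.1 kcal/mol barrier in electronic energy above the separated molecules at ωB97M-V/def2-TZVP//B3LYP-D3(BJ)/def2-SVP in the gas phase. The blind forecast of 6.0 kcal/mol for the barrier in electronic energy above the separated molecules at ωB97M-V/def2-TZVP//B3LYP-D3(BJ)/def2-SVP in the gas phase was 2.1 kcal/mol too low. On the energy of the whole step, the blind forecast of -68.0 kcal/mol for the reaction energy in electronic energy between the separate, relaxed molecules of the two sides at ωB97M-V/def2-TZVP//B3LYP-D3(BJ)/def2-SVP in the gas phase was 10.7 kcal/mol too high.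

Which other numbers describe the same saddle point? Start with the vibrations: going from electronic energy to electronic energy with zero-point energy at B3LYP-D3(BJ)/def2-SVP in the gas phase moves the barrier, counted from the separated molecules, by 0.7 kcal/mol, which counts as about the same. The enthalpy of activation is the difference in heat content between the saddle point and the starting molecules, thermal terms included. Here going from electronic energy to enthalpy at B3LYP-D3(BJ)/def2-SVP in the gas phase moves the barrier, counted from the separated molecules, by 0.2 kcal/mol, which counts as about the same. The next kind of energy is another matter: going from electronic energy to free energy (harmonic, 1 atm) at B3LYP-D3(BJ)/def2-SVP in the gas phase raises the barrier, counted from the separated molecules, by 12.3 kcal/mol. With the low modes treated separately you get a 20.8 kcal/mol barrier in free energy (low modes after Grimme, 1 atm) above the separated molecules at ωB97M-V/def2-TZVP//B3LYP-D3(BJ)/def2-SVP in the gas phase, and with the other standard state an 18.9 kcal/mol barrier in free energy (low modes after Grimme, 1 M) above the separated molecules at ωB97M-V/def2-TZVP//B3LYP-D3(BJ)/def2-SVP in the gas phase.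

What do other levels make of the same geometries? In short, with the saddle point and the minima on both sides kept as optimised at B3LYP-D3(BJ)/def2-SVP, the barrier in electronic energy above the separated molecules in the gas phase comes to 3.7 kcal/mol at B3LYP-D3(BJ)/def2-SVP, 8.6 kcal/mol at M06-2X/6-311+G(d,p), 7.1 kcal/mol at M06-2X/6-31G(d) and 8.1 kcal/mol at ωB97M-V/def2-TZVP. Against the geometry's own level, in electronic energy in the gas phase, the change from B3LYP-D3(BJ)/def2-SVP to M06-2X/6-311+G(d,p)//B3LYP-D3(BJ)/def2-SVP raises the barrier, counted from the separated molecules, by 5.0 kcal/mol. Last, the medium: going from the gas phase to the SMD (solvation model based on density) continuum model of acetonitrile at B3LYP-D3(BJ)/def2-SVP, in electronic energy, raises the barrier, counted from the separated molecules, by 1.3 kcal/mol, and going from the gas phase to the SMD (solvation model based on density) continuum model of toluene at B3LYP-D3(BJ)/def2-SVP, in electronic energy, raises the barrier, counted from the separated molecules, by 1.6 kcal/mol.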